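On seeing `[H]/N=C(/C)[N@@H+:1]([O-:6])[CH2:7]O` beside `[H]/N=C(/C)[NH:1][O:6][CH2:7]O`, the forecaster thought of a shift of one carbon from a nitrogen to the oxygen next to it. As drawn, N1 carries a formal positive charge and O6 a formal negative one, and these two atoms are bonded to each other on both sides of the arrow. The methylene carbon C7 bears a hydroxyl group. The bond C7-N1 breaks and the bond C7-O6 forms, and the product is drawn with no formal charges.

What would the transition state look like? The forecaster pictured C7 sliding across the nitrogen-oxygen bond, bound partly to N1 and partly to O6. It reasoned that the hydroxyl oxygen could support positive character growing on the departing carbon. Both partial bonds should then be long and alike, and the breaking one was expected to be slightly the longer. The forecaster concluded that the saddle point would be central.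

How high would the climb be? The forecaster argued that the hydroxyl group and the relaxing nitrogen would ease the migration compared with that of a plain methyl group. It reasoned that the oxygen would have to approach the carbon from a poor direction, and that passing over a short bond would be costly. From these opposing thoughts the forecaster inferred its value for the barrier.

Now to the optimised structures, and to the breaking bond at the start. The geometry of the reactant has C7-N1 measuring 1.54 Å at the reactant end of the path. The saddle point shows C7-N1 measuring 2.06 Å at the transition state. On this distance, the forecast of 2.05 Å for C7-N1 is 0.01 Å shorter than the calculated value and counts as a hit.

Next comes the bond that forms. The same saddle point has C7-O6 measuring 2.03 Å, and the path ends with C7-O6 measuring 1.42 Å at the product end of the path. The blind forecast of 1.95 Å for C7-O6 at the transition state is 0.08 Å shorter than the calculated value and counts as a hit.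

Is this structure a true saddle point of the migration? Its vibrational analysis yields a single imaginary frequency of 802i cm-1. Within that mode, C7-O6 makes up 72% of the stretching of the two forming and breaking bonds in the imaginary mode.

How far have the two bonds come at that point? A definition is needed here: by bond order is meant the Wiberg bond order in the IAO basis, by charge the IAO charge, at B3LYP-D3(BJ)/def2-SVP. The calculation finds a C7-N1 bond order of 0.28 at the transition state and a C7-O6 bond order of 0.29. Set against the ends of the path, C7-N1 stands at 68% of its change in bond order, and C7-O6 stands at 27% of its change in bond order. On average the two forming and breaking bonds stand at 47% of their change in bond order. Concerning where the saddle point lies, the blind forecast that the transition state would be central holds: the transition state is central.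

What do the charges on the three reacting atoms do? The migrating carbon starts with a charge of 0.07 e on C7 at the reactant end of the path and reaches a charge of 0.18 e on C7 at the transition state. The nitrogen goes from a charge of 0.09 e on N1 at the reactant end of the path to a charge of -0.15 e on N1 at the transition state. For the oxygen the values are a charge of -0.63 e on O6 at the reactant end of the path and a charge of -0.61 e on O6 at the transition state.

The energies remain, and they need a convention: what follows is electronic energy at ωB97M-V/def2-TZVP on geometries from B3LYP-D3(BJ)/def2-SVP in the gas phase wherever nothing else is named, with each barrier counted from the minimum at the reactant end of the path. Between reactant and product the computation yields a reaction energy of -18.9 kcal/mol in electronic energy between the minima at the two ends of the path at ωB97M-V/def2-TZVP//B3LYP-D3(BJ)/def2-SVP in the gas phase. The climb to the saddle point comes out as a barrier in electronic energy above the minimum at the reactant end of the path at ωB97M-V/def2-TZVP//B3LYP-D3(BJ)/def2-SVP in the gas phase that comes to 50.3 kcal/mol. Against this number, the blind forecast of 30.0 kcal/mol for the barrier in electronic energy above the minimum at the reactant end of the path at ωB97M-V/def2-TZVP//B3LYP-D3(BJ)/def2-SVP in the gas phase lies 20.3 kcal/mol under the calculated value.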